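As drawn, the two partners each offer one carbon-nitrogen single bond to the exchange. In `[H]/N=[CH:4]/[N:9]=C` the carbon C4 carries a hydrogen and a doubly bonded imino nitrogen, and it is joined through a single bond to N9, which in turn is doubly bonded to a terminal methylene group. In `N#[C:2][NH:7]N` the carbon C2 belongs to a cyano group and is joined to N7, a nitrogen that carries one hydrogen and an amino group. The products are `C=[N:9][C:2]#N` and `[H]/N=[CH:4]/[NH:7]N`. Four bonds are involved: N7-C4 forms, C2-N9 forms, C4-N9 breaks and N7-C2 breaks. No hydrogen changes its place. The four reacting atoms C2, N9, C4 and N7 make up a ring of four atoms at the transition state.

From the structures alone a forecaster tried to say how this exchange would run. The forecaster reasoned that the cyano carbon C2 should be a strong electrophile and that N9 should be a good nucleophile toward it. The forecaster judged N7 to be the poorer nucleophile, and it thought C4 the weaker electrophile. The attack of N9 on C2 was therefore expected to open the sequence, and the closure between N7 and C4 was expected to come afterwards. The forecaster pictured a path in two stages, in which an addition would come first and the release of the old bonds with the second closure would come afterwards. The saddle point was expected to sit midway in overall progress. The forecaster thought that a ring of four atoms with poor overlap should make the barrier exceed that of a simple nucleophilic addition.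

Two conventions are needed to follow the path. For the energies, the level is B3LYP-D3(BJ)/def2-SVP in the gas phase and the energies are given in electronic energy, unless something else is named; a barrier is counted from the complex of the two partners. For the bonds, by bond order is meant the Wiberg bond order in the IAO basis.

What to look at on the reactant side of the path is the pair of new contacts set against the pair of old bonds. In the calculation, 25% into the stretch of the path in which the bonds change, the electronic energy at B3LYP-D3(BJ)/def2-SVP in the gas phase stands at 47.3 kcal/mol above the complex of the two partners; N7-C4 is 2.26 Å long (bond order 0.11), C2-N9 is 1.75 Å long (0.45), C4-N9 is 1.43 Å long (0.98), N7-C2 is 1.42 Å long (0.97). The sequence of the two new bonds is a question with a definite answer: the blind forecast that C2-N9 would change before N7-C4 along the path holds: along the path C2-N9 changes before N7-C4. For the two old bonds the computed path adds that along the path N7-C2 and C4-N9 change together.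

Where does the saddle point stand on this stretch? According to the computed path, the transition state lies at 57% of the stretch of the path in which the bonds change. The blind forecast that the transition state would be central holds: judged by how far the bond changes have come, the transition state is central. On the number of stages, the forecast that the path would run in two stages does not hold: the path has a single stage.

At the product end the same four distances are worth reading again, now with the old bonds as the open contacts. There, 99% into the stretch of the path in which the bonds change, the electronic energy at B3LYP-D3(BJ)/def2-SVP in the gas phase stands at 16.5 kcal/mol above the complex of the two partners; N7-C4 is 1.39 Å long (bond order 1.11), C2-N9 is 1.33 Å long (1.20), C4-N9 is 2.34 Å long (0.04), N7-C2 is 2.32 Å long (0.07).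

The height of the climb remains. The optimised saddle point corresponds to a barrier of 65.8 kcal/mol in electronic energy above the complex of the two partners at B3LYP-D3(BJ)/def2-SVP in the gas phase. A single-point energy on the same geometries yields a barrier of 66.5 kcal/mol in electronic energy above the complex of the two partners at ωB97M-V/def2-TZVP//B3LYP-D3(BJ)/def2-SVP in the gas phase. Concerning that height, the blind forecast of 40.0 kcal/mol for the barrier in electronic energy above the complex of the two partners at B3LYP-D3(BJ)/def2-SVP in the gas phase lies 25.8 kcal/mol under the calculated value.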